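`CC(N)(N)[CH:8]1C[CH:5]1C.[OH2:3]`

Take the bonds that have to be made and broken among C5, C8, O3 and H3, and read them off the reaction as drawn: `CC(N)(N)[CH:8]1C[CH:5]1C.[OH2:3]>>CC(N)(N)[CH2:8]C[CH:5](C)[OH:3]`. A carbon-hydrogen bond forms, a carbon-oxygen bond forms, a carbon-carbon bond breaks and a hydrogen-oxygen bond breaks: this step and the other members of its class, steps that start from two molecules, taken from a public data set and computed anew, share this pattern of bonds. In the steps of one class the same bonds change and the same ones share an atom; the members have at most 10 non-hydrogen atoms. What are the two molecules? One is `C[CH:5]1C[CH:8]1C(C)(N)N`, a three-membered carbon ring made of C5, C8 and one methylene carbon. The other is water, `[OH2:3]`, with O3 carrying H3 and a second hydrogen. What sits on the reacting carbons? C5 carries a methyl group and one hydrogen. C8 carries one hydrogen and a quaternary carbon that holds a methyl group and two amino groups. Which ring bond is involved? C5-C8 breaks, the bond between the two substituted ring carbons, and the ring opens. And what happens at water? O3-H3 breaks, C5-O3 forms and C8-H3 forms, all in the same step. At the saddle point the reacting atoms form a ring of four atoms. What is new in the product, `C[CH:5]([OH:3])C[CH2:8]C(C)(N)N`? It is an open chain in which C5 bears a hydroxyl group and C8 is a methylene carbon with the former H3 as its new hydrogen. Counted from the separated molecules: electronic energies, gas phase, geometries from B3LYP-D3(BJ)/def2-SVP throughout. This step's barrier is 72.3 kcal/mol at M06-2X/def2-TZVP and 68.6 kcal/mol at ωB97M-V/def2-TZVP: it moves by -3.7 kcal/mol. That move has a median of -0.3 kcal/mol in its class (69 steps computed alike) and runs from -1.3 kcal/mol to +0.2 kcal/mol in eight of ten: this step lies under the lower end of that span. The class's median move is small, -0.3 kcal/mol, so it is the allowance that counts; take the barrier at M06-2X/def2-TZVP of a next step computed alike and add the median of its class; the barrier at ωB97M-V/def2-TZVP should lie within 1.0 kcal/mol of that: it held in eight of ten or more of these steps. Left as it stands, this step's 72.3 kcal/mol at M06-2X/def2-TZVP lies 3.7 kcal/mol from its barrier at ωB97M-V/def2-TZVP; the sum with the median, 72.0 kcal/mol, is 3.4 kcal/mol off, outside the allowance. This step is one of the 69 steps counted.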